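Which bonds change in the step `O=[C:1]([CH:7]=[N+:9]=[N-:3])[CH2:6]Cc1ccc(Cl)cc1>>[N:3]#[N:9].O=[C:1]=[CH:7][CH2:6]Cc1ccc(Cl)cc1`, and how high is its barrier? In the reactant, the carbonyl carbon C1 has three neighbours: its oxygen, the methylene carbon C6 and C7. C7 bears one hydrogen and the diazo group, whose inner nitrogen N9 carries the formal positive charge and whose outer nitrogen N3 the formal negative charge. C6 is joined to a second methylene group, and that group to a para-chlorophenyl ring. The step drawn here, read from left to right, is a Wolff rearrangement. Two bonds break: C7-N9, which releases N9 and N3 as dinitrogen, and C6-C1, which detaches the chain from the carbonyl carbon. One new bond forms, C6-C7, which attaches the chain to C7. N9-N3 rises to a triple bond, and C1-C7 rises to a double bond. In the ketene, C1 now bears only its oxygen and C7, while C7 bears one hydrogen and C6. On geometries from B3LYP-D3(BJ)/def2-SVP throughout: electronic energies in the gas phase, with barriers from the reactant at its lowest located minimum. -4.1 kcal/mol: by so much this step's barrier moves from M06-2X/def2-TZVP, 37.0 kcal/mol, to ωB97M-V/def2-TZVP, 32.9 kcal/mol. The median move among 110 steps of its class computed alike is -4.0 kcal/mol; eight of ten of those steps lie between -4.3 kcal/mol and -3.7 kcal/mol: this step lies inside that span. What carries over to a next step computed alike is the barrier at M06-2X/def2-TZVP plus the class's median, with an allowance of 0.3 kcal/mol, as an estimate of the barrier at ωB97M-V/def2-TZVP: eight of ten or more of the counted steps lay inside. With no median added, this step's two barriers, 37.0 kcal/mol and 32.9 kcal/mol, are 4.1 kcal/mol apart; the class's median added gives a sum of 33.0 kcal/mol, 0.1 kcal/mol away: within the allowance. This step is itself among the 110 steps counted.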